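The question is what the step `C[Si](C)(C)O[C:6]1=[C:2](C)[CH2:4][CH:5]=[CH:9][CH2:7]1>>C[Si](C)(C)O[c:6]1[c:2](C)[cH:4][cH:5][cH:9][cH:7]1.[H][H]` changes and how high its barrier is.

C6 carries the trimethylsilyloxy group through its oxygen, and silicon in that group carries three methyl groups. C2 carries a single methyl group, and a double bond joins C6 to C2. Next to these two carbons stand the two methylene carbons of the ring: C7 is bonded to C6, and C4 is bonded to C2. The second double bond of the ring is C5-C9, with C5 bonded to C4 and C9 bonded to C7. The reactant is therefore a six-membered ring, a cyclohexadiene whose two double bonds are separated on each side by one methylene carbon.

Each methylene carbon holds two hydrogens, and one of each pair is named here after its carbon: H7 on C7 and H4 on C4. These two carbons stand opposite each other in the ring, three bonds apart along either way round. The product side shows a benzene ring that still bears the trimethylsilyloxy group and the methyl group on neighbouring carbons, and beside it a hydrogen molecule. No other reagent stands on either side of the arrow.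

What must change can be counted off the drawing. Two bonds break, H7-C7 and C4-H4, and one bond forms, H7-H4. In the ring, C7-C6, C7-C9, C2-C4 and C4-C5 gain double-bond character. The two drawn double bonds, C6-C2 and C5-C9, end as bonds of the benzene ring, equal in the drawing to the other four. C4, C5, C7 and C9 each hold one hydrogen in the product, while C2 and C6 hold none on either side of the arrow.

Each number in a solvent rests on single points at the gas-phase geometries, in electronic energy at B3LYP-D3(BJ)/def2-SVP, and is set against the gas phase; the barrier is counted from the minimum at the reactant end of the path; up to 0.5 kcal/mol counts as about the same. The saddle point in question joins the cyclohexadiene to the benzene ring and the hydrogen molecule. For this saddle point the calculation finds a barrier of 47.4 kcal/mol in the gas phase. Acetonitrile lowers the barrier by 0.3 kcal/mol in the conductor-like model and leaves it unchanged to the tenth of a kcal/mol in SMD: both count as about the same as in the gas phase. Toluene lowers the barrier by 0.2 kcal/mol in the conductor-like model and raises it by 0.1 kcal/mol in SMD: both count as about the same as in the gas phase. Acetonitrile and toluene leave the barrier about where the other does, 0.1 kcal/mol apart, both in the conductor-like model. By charge is meant the IAO charge. The named atoms are the ring carbons C2, C4, C5, C6, C7 and C9 and the hydrogens H7 and H4, and at them H7-H4 forms, H7-C7 and C4-H4 break, and every bond of the ring changes its order. At the transition state the named atoms bear 0.37 e less charge, signs aside, than at the reactant end of the path. Of every 100 steps computed alike whose named atoms bear over 0.10 e less charge, signs aside, at the transition state, acetonitrile in the conductor-like model lowers the barrier in 31, leaves it about the same in 35 and raises it in 34: this step is one of the 35 with about the same barrier; in SMD acetonitrile leaves this step's barrier about the same.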